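On the left of `C[C:8]1=[C:6](Cl)[C:9](=O)[C:4](=[O:7])[N:3]1C>>C/[C:8]([C:6](Cl)=[C:9]=O)=[N:3]\C.[C-:4]#[O+:7]`, the five-membered ring carries a methyl group on N3, a second methyl group on C8 and a chlorine on C6. C4 bears the carbonyl oxygen O7 and stands between N3 and C9; C9 is a second carbonyl carbon, joined to C6, and C6 and C8 share the ring's carbon-carbon double bond. The step drawn here, read from left to right, is a loss of carbon monoxide from a pyrrole-2,3-dione to an imidoylketene. The carbon that departs is C4: N3-C4 breaks and C4-C9 breaks, and these are its two links to the ring. C4 and O7 end up as free carbon monoxide, drawn with a triple bond and a formal charge on each atom. The ring is then open. N3-C8 rises to a double bond, which makes N3 the imine nitrogen of the chain. C6-C8 drops to a single bond. C9-C6 rises to a double bond, and C9 becomes the central carbon of the ketene, with the chlorine on its neighbour C6. Barriers are told in electronic energy, at B3LYP-D3(BJ)/def2-SVP; every barrier is taken from the reactant at its lowest located minimum; a solvent model enters by single points alone, on the geometries optimised in the gas phase. For this step a barrier of 57.6 kcal/mol in a conductor-like polarizable continuum model of acetonitrile stands beside one of 59.4 kcal/mol in the SMD (solvation model based on density) continuum model of acetonitrile; that makes a shift of +1.8 kcal/mol. Taking the 245 counted steps of the class together, the median shift of the barrier is +1.6 kcal/mol; eight of ten lie between +1.3 kcal/mol and +1.9 kcal/mol; this step, itself counted, lies within that span. If a further step of this class is in question, the class's rule gives that step's barrier in the SMD model of acetonitrile as the one in the conductor-like model of acetonitrile plus 1.6 kcal/mol; the margin that goes with the estimate is 0.3 kcal/mol, the farthest that the span runs from its median; the margin speaks of the shift alone and leaves open whether either model is right. On the present step 57.6 kcal/mol plus 1.6 kcal/mol comes out at 59.2 kcal/mol; the barrier computed in the SMD model of acetonitrile is 59.4 kcal/mol; the two lie 0.2 kcal/mol apart, inside the margin; had nothing been added, 1.8 kcal/mol would lie between the two.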